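`Cl[C:1](=[CH2:9])[CH:2]=[O:4].CCO[CH:6]=[CH2:8]>>CCO[C@H:6]1[CH2:9][C:1](Cl)=[CH:2][O:4][CH2:8]1`

`F[C:1](=[CH2:9])[CH:2]=[O:4].CCO[CH:6]=[CH2:8]>>CCO[C@@H:6]1[CH2:9][C:1](F)=[CH:2][O:4][CH2:8]1`

Taken from left to right as drawn, the one reaction is a hetero-Diels-Alder reaction of a heterodiene with an alkene and so is the other.

The single change between the two reactions is the atom borne by C1: chlorine in the chloro member, fluorine in the fluoro member. The left-hand side of each holds two molecules. One is an unsaturated aldehyde, in which the methylene end C9 is doubly bonded to C1, C1 is singly bonded to the aldehyde carbon C2, and C2 is doubly bonded to O4. The other is ethyl vinyl ether, in which C6 carries the ethoxy group and is doubly bonded to the methylene carbon C8. The right-hand side of each holds one molecule, a six-membered ring of C6, C9, C1, C2, O4 and C8. In both reactions, two bonds form: C9-C6 and O4-C8. Three double bonds are gone: C9-C1 drops to a single bond, C2-O4 drops to a single bond, and C6-C8 drops to a single bond. C1-C2 rises to a double bond. The halogen stands on C1 on both sides, and the bonds of C1 to C9 and to C2 are among those that change. C9, next to C1, carries the new bond to C6; C2 stands between C1 and O4.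

The four reaction energies are electronic energies, computed for the gas phase; one definition serves both members: right-hand side less left-hand side, taken between the separate, relaxed molecules of the two sides; the structures of reactants and products were optimised once, at B3LYP-D3(BJ)/def2-SVP, and both levels use them; reaction energies are ranked with their signs, the more negative being the lower, and not ranked at 1.0 kcal/mol or less apart.

For the reaction energy at M06-2X/def2-TZVP the calculation returns -28.8 kcal/mol for the chloro member and -26.6 kcal/mol for the fluoro member, so that the chloro member lies 2.2 kcal/mol lower.

At ωB97M-V/def2-TZVP, -27.7 kcal/mol is computed as the reaction energy of the chloro member, -25.4 kcal/mol as that of the fluoro member, so that the chloro member lies 2.3 kcal/mol lower.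

The difference, the fluoro member's reaction energy less the chloro member's, is what a formal exchange would cost or give: the fluoro member's reaction forwards together with the chloro member's backwards.

The shifts from M06-2X/def2-TZVP to ωB97M-V/def2-TZVP are +1.1 kcal/mol (the chloro member) and +1.2 kcal/mol (the fluoro member): the difference goes from +2.2 kcal/mol to +2.3 kcal/mol, a change of 0.1 kcal/mol.

From 141 reactions of this class 112 pairs were formed and counted: one reaction energy shifts by 0.5 kcal/mol and a pair's difference by 0.3 kcal/mol (median sizes); in eight pairs out of ten the difference changes by 0.5 kcal/mol at most; for the 85 pairs that can be ranked at M06-2X/def2-TZVP, the ranking at ωB97M-V/def2-TZVP is the same in 80, reversed in none and too close to call in 5; this pair is part of that count.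

For one more pair from the class, no correction is applied: the difference at M06-2X/def2-TZVP is taken over at ωB97M-V/def2-TZVP, and eight times out of ten that misses by 0.5 kcal/mol or less; the lower member stays the lower in 80 of 85 pairs that can be ranked; the 0.3 kcal/mol of a difference compares with 0.5 kcal/mol for a reaction energy on its own: larger, though not double; whether either level is right in itself, these counts do not say.

This pair: a change of 0.1 kcal/mol in the difference, within the 0.5 kcal/mol that covers eight pairs in ten; the chloro member stays the lower member, at M06-2X/def2-TZVP and at ωB97M-V/def2-TZVP.

How often such an estimate holds was counted on some computed cases of the class; for further cases it may hold less often.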